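Start with what is drawn. In `O=C1CC[N+:7](=[CH2:1])[N-:5]1` the ring carbonyl carbon sits on N5, and N7 carries the methylene carbon C1 through its double bond. N7 has the formal plus charge and N5 the formal minus, and the two nitrogens are bonded to each other inside the ring. The alkyne `C[C:6]#[C:9]c1ccc(Br)cc1` has a methyl group on C6 and the 4-bromophenyl group on C9.

The whole step as drawn for that member is `O=C1CC[N+:7](=[CH2:1])[N-:5]1.C[C:6]#[C:9]c1ccc(Br)cc1>>C[C:6]1=[C:9](c2ccc(Br)cc2)[N:5]2C(=O)CC[N:7]2[CH2:1]1`. Two bonds form: C1-C6 and N5-C9. C1-N7 drops to a single bond, and C6-C9 is drawn triple in the alkyne and double in the product. Nothing is drawn as breaking. The drawn product `CC1=C(c2ccc(Br)cc2)N2C(=O)CCN2C1` has two five-membered rings that share both nitrogens.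

All seven members have this same ring partner and the same methyl group on C6. Only the group on C9 changes. C9 is one of the two alkyne carbons, the one that takes up N5, and the varied group sits directly on it.

Sorting by the drawings gives four groups. Six members carry a phenyl ring on C9, each with halogen on it, and what separates them is where the halogen stands relative to the ring carbon bonded to C9. The 4-bromophenyl and 4-chlorophenyl members have it straight across the ring from that carbon. The 3-fluorophenyl and 3-chlorophenyl members have it two ring bonds away, and the 3,5-difluorophenyl member has a fluorine at both such places. In the 2-chlorophenyl member, `C[C:6]#[C:9]c1ccccc1Cl`, the chlorine stands on the ring carbon right next to the one bonded to C9. The cyanomethyl member is the fourth group on its own: in `C[C:6]#[C:9]CC#N` a methylene sits on C9 and carries the cyano group. Its C9 bears no phenyl ring at all.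

What is open, then? How high is the barrier in each group, and what else changes from member to member along with it?

Convention, for my later self: unless something else is named, an energy here is an electronic energy at ωB97M-V/def2-TZVP on geometries from B3LYP-D3(BJ)/def2-SVP in the gas phase and a barrier is counted from the complex of the two partners.

The calculation sets five members side by side: the highest barriers in electronic energy above the complex of the two partners at ωB97M-V/def2-TZVP//B3LYP-D3(BJ)/def2-SVP in the gas phase in the series are about the same: 20.6 kcal/mol for the cyanomethyl member, 20.4 kcal/mol for the 3-fluorophenyl member, 20.3 kcal/mol for the 3-chlorophenyl member, 20.1 kcal/mol for the 4-chlorophenyl member and 20.0 kcal/mol for the 4-bromophenyl member. Two members are still open. For the one with two fluorines the calculation has a barrier for the 3,5-difluorophenyl member of 18.7 kcal/mol in electronic energy above the complex of the two partners at ωB97M-V/def2-TZVP//B3LYP-D3(BJ)/def2-SVP in the gas phase. The one with chlorine next to the attachment carbon comes out with a barrier for the 2-chlorophenyl member of 17.7 kcal/mol in electronic energy above the complex of the two partners at ωB97M-V/def2-TZVP//B3LYP-D3(BJ)/def2-SVP in the gas phase. Over the seven, that makes a range of 2.9 kcal/mol between the lowest and the highest value of the barrier in electronic energy above the complex of the two partners at ωB97M-V/def2-TZVP//B3LYP-D3(BJ)/def2-SVP in the gas phase in the series.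

Now one quantity at a time, starting with the reaction energy, for those two members and the cyanomethyl one. The 2-chlorophenyl case has a reaction energy for the 2-chlorophenyl member of -46.8 kcal/mol in electronic energy between the minima at the two ends of the path at ωB97M-V/def2-TZVP//B3LYP-D3(BJ)/def2-SVP in the gas phase. Beside it stands a reaction energy for the 3,5-difluorophenyl member of -48.6 kcal/mol in electronic energy between the minima at the two ends of the path at ωB97M-V/def2-TZVP//B3LYP-D3(BJ)/def2-SVP in the gas phase. The third entry is a reaction energy for the cyanomethyl member of -47.8 kcal/mol in electronic energy between the minima at the two ends of the path at ωB97M-V/def2-TZVP//B3LYP-D3(BJ)/def2-SVP in the gas phase.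

Next, the saddle point itself. For everything from here on, charges are IAO charges and bond orders are Wiberg bond orders in the IAO basis, at B3LYP-D3(BJ)/def2-SVP. Where on the path does it lie? The transition state is early in all seven members. How far have the new bonds come? In the calculation, the two forming bonds have made 27% of their change in bond order on average at the transition state of the 2-chlorophenyl member. Likewise, the two forming bonds have made 29% of their change in bond order on average at the transition state of the cyanomethyl member.

What about the distance from N5 to the carbon that bears the varied group? Across the seven, in rising order of the length of N5-C9 at the transition state: the cyanomethyl member, 2.31 Å; the 3,5-difluorophenyl member, 2.49 Å, and the 3-chlorophenyl member, 2.49 Å, and the 3-fluorophenyl member, 2.49 Å, and the 4-bromophenyl member, 2.49 Å, and the 4-chlorophenyl member, 2.49 Å, and the 2-chlorophenyl member, 2.52 Å, about the same.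

Which of the two new bonds has come further? C1-C6 is further along than N5-C9 at the transition state of the 2-chlorophenyl member, and C1-C6 is further along than N5-C9 at the transition state of the 3,5-difluorophenyl member. The 4-bromophenyl case goes on the same line of the notes: C1-C6 is further along than N5-C9 at the transition state of the 4-bromophenyl member.

How evenly do the bonds change? The optimised structures give a synchronicity of 0.58 at the transition state of the 2-chlorophenyl member, next to a synchronicity of 0.60 at the transition state of the 3,5-difluorophenyl member and a synchronicity of 0.64 at the transition state of the 4-bromophenyl member. The cyanomethyl case gets its own sentence, with a synchronicity of 0.79 at the transition state of the cyanomethyl member.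

Then the charges on the two atoms that meet at the varied carbon, again for the two members whose drawings stand apart. The 2-chlorophenyl case has a charge of -0.31 e on N5 at the transition state of the 2-chlorophenyl member and a charge of -0.02 e on C9. The cyanomethyl case carries a charge of -0.30 e on N5 at the transition state of the cyanomethyl member and a charge of -0.03 e on C9.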